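What sits where in `CCC(=O)[N-:9][N+:5](C)=[CH2:2].c1coc([C:3]#[CH:6])n1>>CCC(=O)[N:9]1[N:5](C)[CH2:2][CH:6]=[C:3]1c1ncco1`: N9 carries the propanoyl group and the negative charge, N5 next to it carries the methyl group and the positive charge, and C2 is a bare methylene end, double-bonded to N5. On the other partner, C3 carries the oxazole ring, attached through the ring carbon that lies between oxygen and nitrogen, while C6 is the terminal alkyne carbon with its one hydrogen. Two bonds form: C2-C6 and N9-C3. C2-N5 drops to a single bond. C6-C3 is drawn triple on the left and double on the right. The product has a new five-membered ring.

The step drawn here, read from left to right, is a 1,3-dipolar cycloaddition of an azomethine imine to an alkyne.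

The saddle point and the minima on both sides were optimised at B3LYP-D3(BJ)/def2-SVP, and every other level here is a single point on those geometries. Open for now: how high is the barrier at the geometry's own level, how large is the reaction energy, and how far do these numbers differ from level to level?

What follows is electronic energy at B3LYP-D3(BJ)/def2-SVP in the gas phase, with each barrier counted from the separated molecules, wherever nothing else is named. For the saddle point, the calculation has a barrier of 4.0 kcal/mol at B3LYP-D3(BJ)/def2-SVP in the gas phase, in electronic energy, above the separated molecules. The whole step comes with a -65.5 kcal/mol reaction energy at B3LYP-D3(BJ)/def2-SVP in the gas phase, in electronic energy, between the separate, relaxed molecules of the two sides.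

Now the basis set alone changes, with the name of the functional and its correction left as they were. What is the barrier now? On those geometries the calculation gives a barrier of 7.5 kcal/mol at B3LYP-D3(BJ)/def2-TZVP//B3LYP-D3(BJ)/def2-SVP in the gas phase, in electronic energy, above the separated molecules. For the whole step there is a -57.0 kcal/mol reaction energy at B3LYP-D3(BJ)/def2-TZVP//B3LYP-D3(BJ)/def2-SVP in the gas phase, in electronic energy, between the separate, relaxed molecules of the two sides. Set against B3LYP-D3(BJ)/def2-SVP, B3LYP-D3(BJ)/def2-TZVP//B3LYP-D3(BJ)/def2-SVP raises the barrier, counted from the separated molecules, by 3.5 kcal/mol; both barriers are in electronic energy in the gas phase.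

Next, back to the basis set of the geometry's own level, with the dispersion correction gone from the name. What stands there? On the same geometries there is a barrier of 13.0 kcal/mol at B3LYP/def2-SVP//B3LYP-D3(BJ)/def2-SVP in the gas phase, in electronic energy, above the separated molecules. The step as a whole comes to a -57.2 kcal/mol reaction energy at B3LYP/def2-SVP//B3LYP-D3(BJ)/def2-SVP in the gas phase, in electronic energy, between the separate, relaxed molecules of the two sides. Set against B3LYP-D3(BJ)/def2-SVP, B3LYP/def2-SVP//B3LYP-D3(BJ)/def2-SVP raises the barrier, counted from the separated molecules, by 9.0 kcal/mol; both barriers are in electronic energy in the gas phase.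

Then the basis set changes once again, and the correction stays absent from the name. Here the calculation arrives at a barrier of 12.4 kcal/mol at B3LYP/6-31G(d)//B3LYP-D3(BJ)/def2-SVP in the gas phase, in electronic energy, above the separated molecules. Its figure for the whole step is a -57.1 kcal/mol reaction energy at B3LYP/6-31G(d)//B3LYP-D3(BJ)/def2-SVP in the gas phase, in electronic energy, between the separate, relaxed molecules of the two sides. Set against B3LYP-D3(BJ)/def2-SVP, B3LYP/6-31G(d)//B3LYP-D3(BJ)/def2-SVP raises the barrier, counted from the separated molecules, by 8.4 kcal/mol; both barriers are in electronic energy in the gas phase.

Two levels with other functionals remain, and each name carries its own dispersion treatment. What do they give for the same structures? One of them, on those geometries, yields a barrier of 6.3 kcal/mol at PBE0-D3(BJ)/def2-TZVP//B3LYP-D3(BJ)/def2-SVP in the gas phase, in electronic energy, above the separated molecules. Beside it stands a -67.7 kcal/mol reaction energy at PBE0-D3(BJ)/def2-TZVP//B3LYP-D3(BJ)/def2-SVP in the gas phase, in electronic energy, between the separate, relaxed molecules of the two sides. Set against B3LYP-D3(BJ)/def2-SVP, PBE0-D3(BJ)/def2-TZVP//B3LYP-D3(BJ)/def2-SVP raises the barrier, counted from the separated molecules, by 2.3 kcal/mol; both barriers are in electronic energy in the gas phase. The other, on the same geometries, yields a barrier of 7.1 kcal/mol at ωB97X-D/def2-SVP//B3LYP-D3(BJ)/def2-SVP in the gas phase, in electronic energy, above the separated molecules. With it comes a -72.8 kcal/mol reaction energy at ωB97X-D/def2-SVP//B3LYP-D3(BJ)/def2-SVP in the gas phase, in electronic energy, between the separate, relaxed molecules of the two sides. Set against B3LYP-D3(BJ)/def2-SVP, ωB97X-D/def2-SVP//B3LYP-D3(BJ)/def2-SVP raises the barrier, counted from the separated molecules, by 3.1 kcal/mol; both barriers are in electronic energy in the gas phase.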